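On the board we have `CC[N+:4](=[CH2:2])[O-:6].C[CH:5]=[CH2:8]>>CC[N:4]1[CH2:2][C@@H:5](C)[CH2:8][O:6]1`. N4 carries the ethyl group and the formal positive charge, O6 is bonded to N4 and has the formal negative charge, and C2 is a bare methylene end. On the other partner, C5 bears the methyl group and C8 is a methylene end.

As drawn, from left to right, this step is a 1,3-dipolar cycloaddition of a nitrone to an alkene.

Two bonds form, C2-C5 and O6-C8, while C2-N4 and C5-C8 each drop to a single bond. We end with a ring of five atoms, with the ethyl group on N4 and the methyl group on C5.

The forecaster reasoned that propene would bring no strong electronic pull. It thought lost freedom and closed-shell repulsion on approach would govern the barrier. The filled orbitals of the nitrone meeting the empty orbital of the alkene should offset part of that cost. The forecaster expected a downhill step because two pi bonds would become two sigma bonds and the formal charges would vanish.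

We want numbers now, and we agree on terms first: energies are given in electronic energy at ωB97M-V/def2-TZVP//B3LYP-D3(BJ)/def2-SVP in the gas phase and a barrier is counted from the separated molecules, unless something else is named. The reacting atoms form a ring of five atoms in the exo transition state that we follow. For this saddle point the calculation finds a 14.4 kcal/mol barrier at ωB97M-V/def2-TZVP//B3LYP-D3(BJ)/def2-SVP in the gas phase, in electronic energy, above the separated molecules. The blind forecast of 14.5 kcal/mol for the barrier in electronic energy above the separated molecules at ωB97M-V/def2-TZVP//B3LYP-D3(BJ)/def2-SVP in the gas phase came out 0.1 kcal/mol too high, which counts as a hit.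

Now we walk through the kinds of energy. Zero-point energy is the vibrational energy that a molecule keeps even in its lowest state. With that term included, we have a 16.1 kcal/mol barrier at ωB97M-V/def2-TZVP//B3LYP-D3(BJ)/def2-SVP in the gas phase, in electronic energy with zero-point energy, above the separated molecules. Enthalpy comes next, with a 15.3 kcal/mol barrier at ωB97M-V/def2-TZVP//B3LYP-D3(BJ)/def2-SVP in the gas phase, in enthalpy, above the separated molecules. Free energy is our next stop, at a 28.6 kcal/mol barrier at ωB97M-V/def2-TZVP//B3LYP-D3(BJ)/def2-SVP in the gas phase, in free energy (harmonic, 1 atm), above the separated molecules. Changing the treatment of the low modes gives a 28.8 kcal/mol barrier at ωB97M-V/def2-TZVP//B3LYP-D3(BJ)/def2-SVP in the gas phase, in free energy (low modes after Grimme, 1 atm), above the separated molecules. We then change the standard state and write down a 26.7 kcal/mol barrier at ωB97M-V/def2-TZVP//B3LYP-D3(BJ)/def2-SVP in the gas phase, in free energy (harmonic, 1 M), above the separated molecules. The same change with the Grimme treatment gives a 26.9 kcal/mol barrier at ωB97M-V/def2-TZVP//B3LYP-D3(BJ)/def2-SVP in the gas phase, in free energy (low modes after Grimme, 1 M), above the separated molecules.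

Next we ask where the count starts. The two partners also form a complex at the reactant end of the path, and from that minimum we find an 18.6 kcal/mol barrier at ωB97M-V/def2-TZVP//B3LYP-D3(BJ)/def2-SVP in the gas phase, in electronic energy, above the complex of the two partners. On that same zero, free energy gives a 22.3 kcal/mol barrier at ωB97M-V/def2-TZVP//B3LYP-D3(BJ)/def2-SVP in the gas phase, in free energy (harmonic, 1 atm), above the complex of the two partners.

Where does the step lead? We arrive at a reaction energy of -33.4 kcal/mol at ωB97M-V/def2-TZVP//B3LYP-D3(BJ)/def2-SVP in the gas phase, in electronic energy, between the separate, relaxed molecules of the two sides. The blind forecast of -31.0 kcal/mol for the reaction energy in electronic energy between the separate, relaxed molecules of the two sides at ωB97M-V/def2-TZVP//B3LYP-D3(BJ)/def2-SVP in the gas phase came out 2.4 kcal/mol too high. The path itself has a reaction energy of -28.7 kcal/mol at ωB97M-V/def2-TZVP//B3LYP-D3(BJ)/def2-SVP in the gas phase, in electronic energy, between the minima at the two ends of the path.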